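Which bonds have to be made and broken in `c1csc([C:8]#[N+:7][O-:5])c1.COC[C:6]#[N:9]>>COC[c:6]1[o:5][n:7][c:8](-c2cccs2)[n:9]1`? Two have to be made, C8-N9 and O5-C6, and as drawn none has to break outright. What do you see on the left? C8 and N7 share a triple bond, C8 carries the thiophene ring, and N7 carries O5. In the partner, C6 and N9 share a triple bond, and C6 carries the methoxymethyl group. On the right, O5, N7, C8, N9 and C6 make up one ring. As drawn, from left to right, this step is a 1,3-dipolar cycloaddition of a nitrile oxide to a cyano group. At the saddle point the reacting atoms form a ring of five atoms.

The saddle point and the minima on both sides were optimised at B3LYP-D3(BJ)/def2-SVP, and every other level you meet today is a single point on those structures. So what are your questions? How high is the barrier at each level, how far does it shift from the level of the optimisation, and what becomes of the reaction energy?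

Start where the structures were found: what follows is electronic energy at B3LYP-D3(BJ)/def2-SVP in the gas phase, with each barrier counted from the separated molecules, wherever nothing else is named. The calculation finds an 8.7 kcal/mol barrier at B3LYP-D3(BJ)/def2-SVP in the gas phase, in electronic energy, above the separated molecules. For the whole step, you have a -55.0 kcal/mol reaction energy at B3LYP-D3(BJ)/def2-SVP in the gas phase, in electronic energy, between the separate, relaxed molecules of the two sides.

What does the dispersion term do here? At B3LYP-D3(BJ)/def2-SVP, in electronic energy, the D3(BJ) dispersion term lowers the barrier, counted from the separated molecules, by 5.1 kcal/mol. Now take that term away and keep the basis set. This single point carries a 13.8 kcal/mol barrier at B3LYP/def2-SVP//B3LYP-D3(BJ)/def2-SVP in the gas phase, in electronic energy, above the separated molecules. Its counterpart for the whole step is a -50.2 kcal/mol reaction energy at B3LYP/def2-SVP//B3LYP-D3(BJ)/def2-SVP in the gas phase, in electronic energy, between the separate, relaxed molecules of the two sides.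

Next, keep def2-SVP in mind and change the functional. The single point here carries a 12.3 kcal/mol barrier at ωB97X-D/def2-SVP//B3LYP-D3(BJ)/def2-SVP in the gas phase, in electronic energy, above the separated molecules. In terms of the shift, from B3LYP-D3(BJ)/def2-SVP to ωB97X-D/def2-SVP//B3LYP-D3(BJ)/def2-SVP the barrier, counted from the separated molecules, rises by 3.6 kcal/mol; both barriers are in electronic energy in the gas phase. The whole step comes to a -61.8 kcal/mol reaction energy at ωB97X-D/def2-SVP//B3LYP-D3(BJ)/def2-SVP in the gas phase, in electronic energy, between the separate, relaxed molecules of the two sides.

What happens when that functional gets another basis set? You now read a 13.5 kcal/mol barrier at ωB97X-D/6-311+G(d,p)//B3LYP-D3(BJ)/def2-SVP in the gas phase, in electronic energy, above the separated molecules. Set against the starting level, from B3LYP-D3(BJ)/def2-SVP to ωB97X-D/6-311+G(d,p)//B3LYP-D3(BJ)/def2-SVP the barrier, counted from the separated molecules, rises by 4.8 kcal/mol; both barriers are in electronic energy in the gas phase. The two sides stand at a -56.6 kcal/mol reaction energy at ωB97X-D/6-311+G(d,p)//B3LYP-D3(BJ)/def2-SVP in the gas phase, in electronic energy, between the separate, relaxed molecules of the two sides.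

One more functional remains, on that same basis set. Here you have a 13.4 kcal/mol barrier at M06-2X/6-311+G(d,p)//B3LYP-D3(BJ)/def2-SVP in the gas phase, in electronic energy, above the separated molecules. Its shift is plain: from B3LYP-D3(BJ)/def2-SVP to M06-2X/6-311+G(d,p)//B3LYP-D3(BJ)/def2-SVP the barrier, counted from the separated molecules, rises by 4.7 kcal/mol; both barriers are in electronic energy in the gas phase. Finally, the whole step comes to a -56.5 kcal/mol reaction energy at M06-2X/6-311+G(d,p)//B3LYP-D3(BJ)/def2-SVP in the gas phase, in electronic energy, between the separate, relaxed molecules of the two sides.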